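We begin with the drawing: `C[C:5]#[N+:3][CH2-:4].CC[C:6]#[C:9]C>>CC[C:6]1=[C:9](C)[CH2:4][N:3]=[C:5]1C`. On the left stands `C[C:5]#[N+:3][CH2-:4]`, a chain that runs C4, N3, C5, with a methylene end on C4 and a methyl group on C5. Beside it stands the alkyne `CC[C:6]#[C:9]C`, where C9 carries a methyl group and C6 carries an ethyl group. Two bonds form, C5-C6 and C4-C9. The product `CCC1=C(C)CN=C1C` holds a five-membered ring.

The other member is `C[C:5]#[N+:3][CH2-:4].COC[C:6]#[C:9]C>>COC[C:6]1=[C:9](C)[CH2:4][N:3]=[C:5]1C`. Its alkyne `COC[C:6]#[C:9]C` has a methoxymethyl group on C6, and the rest of the drawing stays as it was. The change therefore sits on an atom that gains a bond. Both groups attach to C6 through a methylene carbon. That carbon carries a methyl group in the ethyl member and a methoxy group in the methoxymethyl member.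

What should this change do? The forecaster reasoned that the highest occupied orbital of the dipole would govern the reaction, and that the rate would rise with a more electron-poor alkyne. It expected the ethyl group to push electron density mildly into the alkyne. The forecaster thought the methoxymethyl group would pull weakly through the carbon-oxygen bond and make C6 somewhat more electrophilic. That should favor the forming C5-C6 bond. The forecaster expected the methoxymethyl member to have the lower barrier, and it guessed a size for the gap.

The level is ωB97M-V/def2-TZVP//B3LYP-D3(BJ)/def2-SVP in the gas phase, the energies are given in electronic energy and a barrier is counted from the separated molecules, unless something else is named. On the direction, the blind forecast that the methoxymethyl member would have the lower barrier holds: the barrier in electronic energy above the separated molecules at ωB97M-V/def2-TZVP//B3LYP-D3(BJ)/def2-SVP in the gas phase for the ethyl member, 11.5 kcal/mol, is higher than that for the methoxymethyl member, 8.0 kcal/mol. The blind forecast of 1.5 kcal/mol for the gap by which the methoxymethyl member would lie below the other, both barriers taken in electronic energy above the separated molecules at ωB97M-V/def2-TZVP//B3LYP-D3(BJ)/def2-SVP in the gas phase, came out 2.0 kcal/mol too small, which counts as a hit. Between the two members, the barrier in electronic energy above the separated molecules at ωB97M-V/def2-TZVP//B3LYP-D3(BJ)/def2-SVP in the gas phase of the methoxymethyl member lies 3.5 kcal/mol below that of the ethyl member.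

Now we go to each transition state and take the bonds one at a time. C5-C6 is the bond that reaches the atom carrying the change, and C4-C9 joins the methylene end to C9. By bond order is meant the Wiberg bond order in the IAO basis, by charge the IAO charge, at B3LYP-D3(BJ)/def2-SVP. We read this pair of bonds in each member: C4-C9 and C5-C6 are about equally far along at the transition state of the ethyl member, and at the transition state of the methoxymethyl member, C4-C9 and C5-C6 are about equally far along. The transition state is early in both members. The two members are about the same in the mean share of their change in bond order that the two forming bonds have made, the charge on C4 and the synchronicity, all at the transition state.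

Next come the atoms themselves, and we begin on the changed one: the charge on C6 at the transition state of the methoxymethyl member, -0.11 e, is more negative than that at the transition state of the ethyl member, -0.08 e. Across the ring atoms, the ethyl member shows a charge of 0.04 e on C5 at the transition state of the ethyl member and a charge of -0.09 e on C9. The methoxymethyl member shows a charge of 0.06 e on C5 at the transition state of the methoxymethyl member and a charge of -0.07 e on C9.

Then we follow the step to its end, which for the methoxymethyl member is `COCC1=C(C)CN=C1C`. The reaction energy in electronic energy between the separate, relaxed molecules of the two sides at ωB97M-V/def2-TZVP//B3LYP-D3(BJ)/def2-SVP in the gas phase for the ethyl member, -94.7 kcal/mol, is higher than that for the methoxymethyl member, -97.0 kcal/mol. One further pair of barriers goes up on the board. The barrier in electronic energy above the separated molecules at B3LYP-D3(BJ)/def2-SVP in the gas phase for the methoxymethyl member, 4.5 kcal/mol, is lower than that for the ethyl member, 8.9 kcal/mol.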